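A: The reactant is `C1CC([C@@H:3]2[CH:6]=[N:5][CH2:4]2)C1`, and its ring has four atoms. A cyclobutyl group and one hydrogen sit on C3. C4 is a methylene end, C6 bears one hydrogen, and N5 carries no substituent. The product is `C1CC(/[CH:3]=[CH:6]/[N:5]=[CH2:4])C1`, where the cyclobutyl group still sits on C3 and C4 is the methylene end of an open chain.

B: The four ring atoms C3, C6, N5 and C4 are then the ones to watch. What changes between the two drawings?

A: The step drawn here, read from left to right, is a four-electron ring opening of a 1-azetine.

A: Reading the drawings, C3-C4 breaks. C3-C6 rises to a double bond, N5-C4 rises to a double bond, and C6-N5 drops to a single bond.

B: That puts four bonds on the move around one ring. The cyclobutyl group stands on C3, which is an end of the breaking bond and also an end of C3-C6. How long is C3-C4 at the saddle point, and how far has each of the four bonds come?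

A: By bond order is meant the Wiberg bond order in the IAO basis, by charge the IAO charge, at B3LYP-D3(BJ)/def2-SVP. For the breaking bond, the calculation has a C3-C4 distance of 1.56 Å at the reactant end of the path and a C3-C4 distance of 2.11 Å at the transition state. The saddle point then shows C3-C4 with a bond order of 0.60, and C3-C4 stands at 42% of its change in bond order. The other three bonds stand as C3-C6 with a bond order of 1.30, N5-C4 with a bond order of 1.34 and C6-N5 with a bond order of 1.61.

B: Where does that leave the saddle point between the two ends of the path, and do the bonds move in separate stages?

A: This is a central transition state. Along the path the bonds change in one stage.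

B: What about the vibration at that point?

A: The optimised structure has a single imaginary frequency of 636i cm-1.

B: C3 and C4 are the two ends of the bond that breaks. Does either of them take up charge on the way?

A: C3 carries a charge of -0.14 e on C3 at the reactant end of the path and a charge of -0.17 e on C3 at the transition state. On the other end, the calculation places a charge of -0.13 e on C4 at the reactant end of the path and a charge of -0.12 e on C4 at the transition state.

B: Now the energies. How high is the climb to that saddle point, and where does the step end?

A: Energies are given in electronic energy at B3LYP-D3(BJ)/def2-TZVP//B3LYP-D3(BJ)/def2-SVP in the gas phase, unless something else is named, and a barrier is counted from the minimum at the reactant end of the path. The ring opening costs a barrier of 30.7 kcal/mol in electronic energy above the minimum at the reactant end of the path at B3LYP-D3(BJ)/def2-TZVP//B3LYP-D3(BJ)/def2-SVP in the gas phase. The open chain then stands at a reaction energy of -9.2 kcal/mol in electronic energy between the minima at the two ends of the path at B3LYP-D3(BJ)/def2-TZVP//B3LYP-D3(BJ)/def2-SVP in the gas phase.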